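`C/[C:5](=[CH:7]/[C:8](C1CCCC1)=[O:2])[O:9][CH:4]=O>>C[C:5](/[CH:7]=[C:8](/C1CCCC1)[O:2][CH:4]=O)=[O:9]`

`C/[C:5](=[CH:7]/[C:8](c1ccco1)=[O:2])[O:9][CH:4]=O>>C[C:5](/[CH:7]=[C:8](/c1ccco1)[O:2][CH:4]=O)=[O:9]`

As drawn, from left to right, either reaction is a 1,5-shift of an acyl group between the two oxygens of an enol ester of a 1,3-dicarbonyl compound.

The single change between the two structures is the group on C8: a cyclopentyl group in the cyclopentyl member, a 2-furyl group in the 2-furyl member. The cyclopentyl group is a saturated ring of five carbon atoms. The 2-furyl group is a ring of four carbons and one oxygen, attached through a carbon next to that oxygen. In each reactant C8 is a ketone carbon with its oxygen O2, joined to C7, which bears one hydrogen. C7 is double-bonded to C5, and C5 carries a methyl group and the ester oxygen O9. O9 bears a formyl group, whose carbon is C4. In both reactions the O2-C4 bond forms and the O9-C4 bond breaks. As drawn, C7-C5 drops to a single bond, C8-C7 rises to a double bond, O2-C8 drops to a single bond and C5-O9 rises to a double bond. The varied group sits on C8, directly bonded to O2, the oxygen that takes up C4. Each product is an enol formate again: O2 carries the formyl group on C8, and O9 is the ketone oxygen on C5, which keeps its methyl group.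

At 1.0 kcal/mol or less a gap counts as too close to call; the barriers are told in electronic energy, all of them at B3LYP-D3(BJ)/def2-SVP; either member's barrier starts from the reactant at its lowest located minimum; no structure is optimised anew in the solvent model: the geometries are the gas-phase ones. In the gas phase one finds a barrier of 12.1 kcal/mol for the cyclopentyl member and of 10.8 kcal/mol for the 2-furyl member: the 2-furyl member has the lower one, by 1.3 kcal/mol. For the cyclopentyl member the barrier in a conductor-like polarizable continuum model of acetonitrile is 11.6 kcal/mol, for the 2-furyl member it is 10.7 kcal/mol; the gap, 0.9 kcal/mol, is too close to call. From the gas phase to the conductor-like model of acetonitrile the cyclopentyl member's barrier moves by -0.5 kcal/mol and the 2-furyl member's by -0.1 kcal/mol; taken as the 2-furyl member's barrier less the cyclopentyl member's, the gap is -1.3 kcal/mol in the gas phase and -0.9 kcal/mol in the conductor-like model of acetonitrile, a move of 0.4 kcal/mol. Among 311 counted pairs that 235 reactions of the class form, the sizes of the moves have these medians: 0.5 kcal/mol for a barrier, 0.3 kcal/mol for a gap; for eight of ten gaps the move is 0.8 kcal/mol or less; the order that is called in the gas phase, in 175 pairs, stands in the conductor-like model of acetonitrile in 149, is turned round in none and is too close to call in 26; this pair is among those counted. Turning to a further pair of the class, the gap in the conductor-like model of acetonitrile is estimated as the gap in the gas phase, plus or minus 0.8 kcal/mol in eight cases of ten; a single barrier moves further, though by less than twice as much: 0.5 kcal/mol in the median against 0.3 kcal/mol; what is counted is how the change of medium carries through a pair, not the error of the continuum model. This pair's own move of the gap, 0.4 kcal/mol, lies within the 0.8 kcal/mol of eight in ten; and the order that is called in the gas phase cannot be called in the conductor-like model of acetonitrile.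

How often such an estimate holds was counted on some computed cases of the class; for further cases it may hold less often.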